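`O=C1CC[N+:9](=[CH2:8])[N-:3]1.C[Si](C)(C)[C:4]#[CH:7]>>C[Si](C)(C)[C:4]1=[CH:7][N:3]2C(=O)CC[N:9]2[CH2:8]1`

`O=C1CC[N+:9](=[CH2:8])[N-:3]1.Fc1ccc([C:4]#[CH:7])cc1>>O=C1CC[N:9]2[CH2:8][C:4](c3ccc(F)cc3)=[CH:7][N:3]12`

The pair shown is made of two reactions of a single class: each time, from left to right as drawn, a 1,3-dipolar cycloaddition of an azomethine imine to an alkyne.

One group is swapped between these two: the trimethylsilyl member carries a trimethylsilyl group on C4 of the alkyne, and the 4-fluorophenyl member carries a 4-fluorophenyl group on that same carbon. On the left-hand side, both reactions have the same azomethine imine, a five-membered ring with a carbonyl group. In that ring N9 bears the positive charge and a double bond to the methylene carbon C8, which stands outside the ring. N3, bearing the negative charge, sits between N9 and the carbonyl carbon. Its partner is a terminal alkyne, with the group on C4 and a hydrogen on C7. The right-hand side is a single uncharged molecule made of two five-membered rings that share both nitrogen atoms. Two bonds form: C8-C4 and N3-C7. No bond is gone outright: C8-N9 drops to a single bond, and C4-C7, a triple bond on the left, is a double bond on the right. The changed group sits on C4 on both sides: directly on an atom whose bonds change. On the right, C4 belongs to the new ring, with C7, N3, N9 and C8. In the trimethylsilyl member, silicon is the atom bonded to C4. In the 4-fluorophenyl member it is a carbon of the benzene ring, and the fluorine stands further off, on the ring carbon opposite.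

Which member has the lower, that is the more negative, reaction energy is said only for differences above 1.0 kcal/mol; a reaction energy is, for both members, the difference between the separate, relaxed molecules of the two sides, left-hand side subtracted from right-hand side; the four reaction energies are electronic energies, computed for the gas phase; structures are not part of the comparison: reactants and products are those optimised at B3LYP-D3(BJ)/def2-SVP for both levels.

The reaction energies at M06-2X/def2-TZVP are -50.1 kcal/mol (the trimethylsilyl member) and -56.0 kcal/mol (the 4-fluorophenyl member): the 4-fluorophenyl member is lower in reaction energy by 5.9 kcal/mol.

At ωB97M-V/def2-TZVP the reaction energy of the trimethylsilyl member is -53.1 kcal/mol and that of the 4-fluorophenyl member -59.0 kcal/mol: a difference of 5.9 kcal/mol, and the 4-fluorophenyl member lies lower.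

Subtracting the trimethylsilyl member's reaction energy from the 4-fluorophenyl member's gives the energy of a formal exchange: the 4-fluorophenyl member's reaction forwards, the trimethylsilyl member's backwards.

From M06-2X/def2-TZVP to ωB97M-V/def2-TZVP, -3.0 kcal/mol is the shift of the trimethylsilyl member's reaction energy and -3.0 kcal/mol that of the 4-fluorophenyl member's; the difference is -5.9 kcal/mol both times: unchanged to the tenth.

The count for this class covers 263 pairs built from 257 reactions: the median sizes are 3.2 kcal/mol for the shift of a reaction energy and 0.3 kcal/mol for the change of a difference; in eight pairs out of ten the change stays at 0.6 kcal/mol or less; of 212 pairs with a lower member at M06-2X/def2-TZVP, that member is still the lower at ωB97M-V/def2-TZVP in 202, the other one in none, and the call is too close in 10; this pair is one of the pairs counted for the class.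

For a pair of the class that was not counted, the difference at M06-2X/def2-TZVP serves as the estimate at ωB97M-V/def2-TZVP, to within 0.6 kcal/mol eight times out of ten; in 202 of the 212 ranked pairs the lower member stays the same; for a single reaction energy the median shift is 3.2 kcal/mol: at least twice a difference's 0.3 kcal/mol; the counts compare one setting with the other and give no verdict on either level.

In this pair the difference is the same to the tenth at both settings, within the rule's 0.6 kcal/mol; and the 4-fluorophenyl member keeps the lower reaction energy from M06-2X/def2-TZVP to ωB97M-V/def2-TZVP.

How often such an estimate holds was counted on some computed cases of the class; for further cases it may hold less often.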